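The bonds that have to be broken in `CC(C)(C)[C:3]1=[CH:6][C@H:2]2O[C@@H:9]1[CH:4]=[CH:1]2>>CC(C)(C)[C:3]#[CH:6].o1[cH:2][cH:1][cH:4][cH:9]1` are C2-C6 and C9-C3, and the drawing asks for no new bond between atoms that are unbonded in the reactant. In this case the drawing already settles the bookkeeping. Read the reactant, `CC(C)(C)[C:3]1=[CH:6][C@@H:2]2[CH:1]=[CH:4][C@H:9]1O2`, from its skeleton. It is bicyclic: a six-membered carbocycle spanned by one oxygen bridge. The bridgehead carbons are C2 and C9, each bonded to the oxygen and each carrying one hydrogen. From C2 one path runs through C6 and C3 to C9, the other through C1 and C4 to C9. C3 carries the tert-butyl group and no hydrogen, C6 carries one hydrogen, and these two atoms are joined by a double bond. C1 and C4 each carry one hydrogen and are joined by the second double bond of the skeleton. Cutting C2-C6 and C9-C3 removes the two-carbon unit of C3 and C6 from the skeleton, with the tert-butyl group still on C3. C3-C6 rises to a triple bond, which gives the terminal alkyne `C#CC(C)(C)C`. The atoms C2, C1, C4 and C9 remain with the oxygen and make up the ring of furan, `[cH:4]1[cH:1][cH:2]o[cH:9]1`. Both carbon-oxygen bonds at the bridgeheads stay in place. In that ring C2-C1 and C4-C9 rise to double bonds, and C1-C4 drops to a single bond. Six bonds thus change in this one step. The drawing gives no sequence for these changes, and this discussion leaves that question open. One bicyclic molecule becomes two separate molecules.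

Each number in a solvent rests on single points at the gas-phase geometries, in electronic energy at B3LYP-D3(BJ)/def2-SVP, and is set against the gas phase; the barrier is counted from the minimum at the reactant end of the path; up to 0.5 kcal/mol counts as about the same. For the cleavage of C2-C6 and C9-C3 the calculation gives a barrier of 36.0 kcal/mol in the gas phase. For acetonitrile, the conductor-like model raises the barrier by 0.5 kcal/mol; SMD raises it by 0.9 kcal/mol: the first counts as about the same as in the gas phase. For toluene, the conductor-like model raises the barrier by 0.3 kcal/mol; SMD raises it by 1.0 kcal/mol: the first counts as about the same as in the gas phase. In the conductor-like model the barrier comes out about the same in acetonitrile and in toluene: 0.2 kcal/mol apart. Charges are IAO charges. The labelled atoms are the six carbon atoms C1, C2, C3, C4, C6 and C9 as drawn: at them C2-C6 and C9-C3 break, C2-C1 and C4-C9 rise to double bonds, C3-C6 rises to a triple bond, and C1-C4 drops to a single bond. The labelled atoms bear about as much charge, whatever its sign, at the transition state as at the reactant end of the path. Of every 100 steps computed alike whose labelled atoms bear about as much charge, signs aside, at the transition state, acetonitrile in the conductor-like model lowers the barrier in 51, leaves it about the same in 33 and raises it in 16: this step is one of the 33 with about the same barrier; in SMD acetonitrile raises this step's barrier.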